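What sits on the reacting atoms in `[CH:8]#[CH:6].CC(=O)OCO[BH:3]OCOC(C)=O>>CC(=O)OCO[B:3](OCOC(C)=O)[CH:8]=[CH2:6]`? Start with ethyne: C8 and C6 are joined by a triple bond, and each of them carries one hydrogen and nothing else. Now the borane. B3 holds three atoms: H3 and two oxygens. What hangs on those oxygens? Each one leads to a methylene carbon, and that carbon carries a second oxygen, the ester oxygen of an acetate group, whose carbonyl carbon ends in a methyl group. The two arms are identical as drawn. The step drawn here, read from left to right, is a hydroboration of an alkyne by a free monomeric borane, boron and hydrogen adding to one side over four centres. Which atoms pair up? You follow the labels: B3 pairs with C8, and H3 pairs with C6. Does it matter which carbon takes the boron? The two carbons of ethyne carry the same atoms, so either choice leads to the same product. Two bonds form, C8-B3 and C6-H3, and one breaks, B3-H3. The C8-C6 triple bond drops to a double bond. What is new in the product? B3 now bears C8 where it bore H3; C8 bears boron and its own hydrogen, and C6 is a methylene end carrying the former H3 and its own hydrogen. Both barriers count from the separated molecules, at B3LYP-D3(BJ)/def2-SVP in the gas phase, with geometries and harmonic frequencies of that level; in this class two molecules meet at the saddle point. The zero-point energy is the vibrational energy left at absolute zero; the saddle point's share less the starting point's is added to the electronic barrier. A correction of +0.7 kcal/mol leads from this step's barrier of 22.1 kcal/mol in electronic energy to 22.8 kcal/mol with zero-point energy. Counted over 76 of the class's steps, the correction has a median of +1.8 kcal/mol; the middle four fifths reach from +0.1 kcal/mol to +2.2 kcal/mol; the step told here lies inside that range. To estimate a further step of this class, add 1.8 kcal/mol to its electronic barrier and expect to be within 1.7 kcal/mol, as for at least four in five counted steps. Applied here the rule yields 23.9 kcal/mol, the calculation 22.8 kcal/mol; that leaves 1.1 kcal/mol, which is inside the margin.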